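Student: What happens at the reacting atoms in this step, and what can I say about its barrier?

Tutor: Start with the groups around the reacting atoms, as drawn: `C[BH-:5](C)[O+:3]=[CH:7]Cc1cccc(Cl)c1>>C[B:5](C)[O:3][CH2:7]Cc1cccc(Cl)c1`. As drawn, from left to right, this step is a hydride shift from boron to carbon in the Lewis adduct of a borane and a carbonyl compound. On the left, B5 carries two methyl groups and H5, and it bears a formal negative charge. Its fourth bond goes to O3, which bears a formal positive charge and is joined to C7 by a double bond. C7 holds one hydrogen and a methylene group, and that methylene group links it to a benzene ring with a chlorine atom in the meta position. Now follow the named atoms. H5 passes from B5 to C7: the bond H5-C7 forms and the bond B5-H5 breaks. C7-O3 drops to a single bond. The right-hand structure is neutral at every atom, with three neighbours on B5 and two hydrogens on C7. The level is B3LYP-D3(BJ)/def2-SVP throughout, and the kind of energy is electronic; barriers are heights above the reactant at its lowest located minimum; no structure was relaxed in a solvent model: each such model acts on the gas-phase geometries as they are. This step's barrier is 13.7 kcal/mol in a conductor-like polarizable continuum model of acetonitrile and 14.5 kcal/mol in the SMD (solvation model based on density) continuum model of acetonitrile: the change of model shifts the barrier by +0.8 kcal/mol. Among the steps counted for the class, 257 in all, eight of ten shifts lie from +0.3 kcal/mol to +0.8 kcal/mol, around a median of +0.6 kcal/mol; this step, itself counted, lies at the upper edge of that span. Turning to a further step of this class, the estimate of the barrier in the SMD model of acetonitrile is the value in the conductor-like model of acetonitrile plus 0.6 kcal/mol, plus or minus 0.3 kcal/mol (so far does the span reach from its median); the margin takes up the spread of the shift: how near a continuum model comes to a real solvent is another matter. Carried out on this step, the rule gives 13.7 kcal/mol plus 0.6 kcal/mol, that is 14.3 kcal/mol; in the SMD model of acetonitrile the calculation finds 14.5 kcal/mol, and that leaves 0.2 kcal/mol, inside the margin; with nothing added the gap would be 0.8 kcal/mol.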